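A: Start at the reactant end, with every bond still as drawn. The molecule is `C/[CH:8]=[CH:3]/[CH2:7][CH2:9]/[CH:2]=[CH:6]/c1cccnc1`. It is a chain with two double bonds, C8-C3 and C2-C6, joined through the two methylene carbons C7 and C9. C8 carries a methyl group and C6 carries the pyridyl ring.

B: And the product?

A: `C[C@@H:8]([CH:3]=[CH2:7])[C@H:6](c1cccnc1)[CH:2]=[CH2:9]`. The whole change is `C/[CH:8]=[CH:3]/[CH2:7][CH2:9]/[CH:2]=[CH:6]/c1cccnc1>>C[C@@H:8]([CH:3]=[CH2:7])[C@H:6](c1cccnc1)[CH:2]=[CH2:9]`. One bond, C8-C6, forms between the two outer alkene carbons. One bond, C7-C9, breaks in the middle of the tether. C3-C7 rises to a double bond and C9-C2 rises to a double bond. C8-C3 drops to a single bond, and C2-C6 drops to a single bond.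

B: Six bonds, six atoms. What ring do the reacting atoms make at the saddle point?

A: A ring of six atoms, and its shape in the optimised structure is a boat.

B: Then my questions. Where on the path does the transition state lie? Do C8-C6 and C7-C9 change side by side, or one after the other? How high is the climb?

A: Two conventions, then we walk. On bonding, the charges are IAO charges and the bond orders are of Wiberg's kind, in the IAO basis. On energies, unless something else is named, an energy here is an electronic energy at B3LYP-D3(BJ)/def2-SVP in the gas phase, and a barrier is counted from the minimum at the reactant end of the path.

B: Take a point near the start of the stretch. I want the distance between C8 and C6 there, and the state of the tether bond.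

A: In the calculation, at 3% of the stretch of the path in which the bonds change the electronic energy at B3LYP-D3(BJ)/def2-SVP in the gas phase is 16.3 kcal/mol above the minimum at the reactant end of the path, with C8-C6 at 2.72 Å (bond order 0.02), C7-C9 at 1.71 Å (0.89).

B: Next I want to know where the top is.

A: By the computed path, the transition state lies at 51% of the stretch of the path in which the bonds change. In terms of bonding, judged by how far the bond changes have come, the transition state is central.

B: What do the two sigma bonds look like at that place?

A: There, at 51% of the stretch of the path in which the bonds change the electronic energy at B3LYP-D3(BJ)/def2-SVP in the gas phase is 39.3 kcal/mol above the minimum at the reactant end of the path, with C8-C6 at 2.34 Å (bond order 0.34), C7-C9 at 2.42 Å (0.27).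

B: The two bond orders are there for anyone to compare. What about the sequence over the whole stretch?

A: As for the sequence, along the path C8-C6 lags behind C7-C9. Each bond has its own midpoint: C7-C9 is half changed at 36% of the stretch of the path in which the bonds change, while C8-C6 is half changed at 62% of that stretch.

B: Is there any stop between the two events?

A: On that, the path runs in one stage.

B: Then on to the product side. Look again at the same two pairs of atoms, C8 with C6 and C7 with C9.

A: Near the end, at 97% of the stretch of the path in which the bonds change the electronic energy at B3LYP-D3(BJ)/def2-SVP in the gas phase is 24.6 kcal/mol above the minimum at the reactant end of the path, with C8-C6 at 1.74 Å (bond order 0.84), C7-C9 at 2.83 Å (0.02).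

B: Now the height. Give me the path's own value and the second level beside it.

A: The saddle point stands for a barrier in electronic energy above the minimum at the reactant end of the path at B3LYP-D3(BJ)/def2-SVP in the gas phase that comes to 39.3 kcal/mol. The single-point calculation on the same geometries yields a barrier in electronic energy above the minimum at the reactant end of the path at ωB97M-V/def2-TZVP//B3LYP-D3(BJ)/def2-SVP in the gas phase that comes to 47.4 kcal/mol.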